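`C[N:7]([C:6](c1ccc([N+](=O)[O-])cc1)=[O:3])[SiH:1](C)C`

The bond to be made, Si1-O3, and the bond to be broken, Si1-N7, are read off the labelled reaction `C[N:7]([C:6](c1ccc([N+](=O)[O-])cc1)=[O:3])[SiH:1](C)C>>C/[N:7]=[C:6](\c1ccc([N+](=O)[O-])cc1)[O:3][SiH:1](C)C`. As drawn, from left to right, this step is a 1,3-shift of a silyl group from nitrogen to oxygen. The reactant is a tertiary amide with silicon on its nitrogen. N7 has three neighbours: a methyl group, the carbonyl carbon C6 and the silicon atom Si1. Si1 has four neighbours: N7, one hydrogen and two methyl groups. C6 also has three neighbours: N7, O3, to which it is doubly bonded, and a carbon atom of a six-membered benzene ring. This ring holds a nitro group para to C6. In the reactant O3 is bonded to C6 alone, and the path from Si1 to O3 runs through N7 and C6. The atoms Si1, N7, C6 and O3 carry no formal charge on either side of the arrow. The only formal charges drawn lie in the nitro group, on its nitrogen and on one of its oxygens, in both structures. The benzene ring, the nitro group, the methyl group on N7 and the hydrogen and two methyl groups on Si1 are drawn unchanged. In the same step Si1-N7 breaks and Si1-O3 forms. N7-C6 rises to a double bond, and C6-O3 drops to a single bond. The product is a silyl imidate, with silicon now on oxygen. Its new bonds are Si1-O3 and the double bond N7-C6. O3 now bears Si1 and C6, N7 bears C6 and its methyl group, and C6 bears N7, O3 and the benzene ring. Counted from the reactant at its lowest located minimum; in this class one molecule passes through the saddle point; all at B3LYP-D3(BJ)/def2-SVP in the gas phase, the geometries and harmonic frequencies too. Added here is the change in zero-point energy, the energy that a molecule's vibrations keep even at absolute zero. 15.1 kcal/mol in electronic energy, 14.6 kcal/mol with zero-point energy: a correction of -0.5 kcal/mol. In the 104 reactions counted for this class the median correction is -0.5 kcal/mol, four in five from -0.8 kcal/mol to -0.3 kcal/mol. A margin of 0.3 kcal/mol around the electronic barrier less 0.5 kcal/mol took in at least four in five of these reactions: keep it for a further reaction. Here: 14.6 kcal/mol with the median correction, 14.6 kcal/mol by the calculation: 0.0 kcal/mol apart, inside the margin.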